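I read the groups off the drawing first: `COC(=O)[C:8]1=[C:11](C(F)(F)F)[C@H:3]2[CH:1]=[CH:6][C@@H:5]1[C:4](=O)[O:7]2>>O=[C:4]=[O:7].COC(=O)[c:8]1[cH:5][cH:6][cH:1][cH:3][c:11]1C(F)(F)F`. C8 carries the ester group. C11 carries the trifluoromethyl group. C8 is bonded to C5, and C11 is bonded to C3. C5 holds the carbonyl carbon C4. C3 holds the ring oxygen O7. C4 and O7 are bonded to each other, so they form a bridge between C3 and C5. C6-C1 is drawn as a double bond, and C8-C11 is drawn as a double bond too.

As drawn, from left to right, this step is a retro-Diels-Alder loss of carbon dioxide from the bicyclic adduct of a 2-pyrone and an alkyne.

Now I commit to the bookkeeping. Two bonds break: C5-C4 and C3-O7. C4 and O7 end up in carbon dioxide. The carbon ring through C1, C3, C11, C8, C5 and C6 ends as a benzene ring.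

What should the energies look like? The forecaster reasoned that the new benzene ring and the release of carbon dioxide would give a large driving force. It expected a strongly exothermic step. The forecaster thought that the ester and trifluoromethyl groups would ease the transition state by conjugating with the forming ring, but it was mistaken about the trifluoromethyl group, which has no π bond to conjugate and acts mainly by induction. It expected a barrier that mild heating could pass.

I need one convention before I touch any energy. The level is ωB97M-V/def2-TZVP//B3LYP-D3(BJ)/def2-SVP in the gas phase and the energies are given in electronic energy, unless something else is named; a barrier is counted from the reactant at its lowest located minimum. I anchor everything on a barrier of 20.9 kcal/mol in electronic energy above the reactant at its lowest located minimum at ωB97M-V/def2-TZVP//B3LYP-D3(BJ)/def2-SVP in the gas phase. The blind forecast of 25.0 kcal/mol for the barrier in electronic energy above the reactant at its lowest located minimum at ωB97M-V/def2-TZVP//B3LYP-D3(BJ)/def2-SVP in the gas phase was 4.1 kcal/mol too high.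

That number is bare, so I go through the other kinds of energy one at a time. The first stop is a barrier of 19.1 kcal/mol in electronic energy with zero-point energy above the reactant at its lowest located minimum at ωB97M-V/def2-TZVP//B3LYP-D3(BJ)/def2-SVP in the gas phase. Next stands a barrier of 19.2 kcal/mol in enthalpy above the reactant at its lowest located minimum at ωB97M-V/def2-TZVP//B3LYP-D3(BJ)/def2-SVP in the gas phase. Then comes a barrier of 19.4 kcal/mol in free energy (harmonic, 1 atm) above the reactant at its lowest located minimum at ωB97M-V/def2-TZVP//B3LYP-D3(BJ)/def2-SVP in the gas phase.

The soft vibrations can be treated another way. The treatment of low modes after Grimme places each vibration's entropy between that of a harmonic oscillator and that of a free rotor, the softer vibrations lying closer to the rotor, while zero-point energy and enthalpy stay harmonic. With it I reach a barrier of 19.2 kcal/mol in free energy (low modes after Grimme, 1 atm) above the reactant at its lowest located minimum at ωB97M-V/def2-TZVP//B3LYP-D3(BJ)/def2-SVP in the gas phase.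

The standard state is the last thing to vary. The harmonic treatment gives a barrier of 19.4 kcal/mol in free energy (harmonic, 1 M) above the reactant at its lowest located minimum at ωB97M-V/def2-TZVP//B3LYP-D3(BJ)/def2-SVP in the gas phase. The Grimme treatment gives a barrier of 19.2 kcal/mol in free energy (low modes after Grimme, 1 M) above the reactant at its lowest located minimum at ωB97M-V/def2-TZVP//B3LYP-D3(BJ)/def2-SVP in the gas phase.

Where does the count start? One molecule reacts here, so there is no pair of partners to separate. The minimum at the reactant end of the path still serves as a starting point of its own, with a barrier of 20.9 kcal/mol in electronic energy above the minimum at the reactant end of the path at ωB97M-V/def2-TZVP//B3LYP-D3(BJ)/def2-SVP in the gas phase.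

Last, I ask where the step leads. The path ends with a reaction energy of -49.0 kcal/mol in electronic energy between the minima at the two ends of the path at ωB97M-V/def2-TZVP//B3LYP-D3(BJ)/def2-SVP in the gas phase. I also have a reaction energy of -53.8 kcal/mol in electronic energy between the minima at the two ends of the path at B3LYP-D3(BJ)/def2-SVP in the gas phase. The final count is a reaction energy of -44.8 kcal/mol in electronic energy between the separate, relaxed molecules of the two sides at ωB97M-V/def2-TZVP//B3LYP-D3(BJ)/def2-SVP in the gas phase. The blind forecast of -45.0 kcal/mol for the reaction energy in electronic energy between the separate, relaxed molecules of the two sides at ωB97M-V/def2-TZVP//B3LYP-D3(BJ)/def2-SVP in the gas phase was 0.2 kcal/mol too low, which counts as a hit.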